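Which bonds have to be made and broken in `C/[N:4]=[C:6](\c1ccccn1)[O:9][c:8]1ccccc1>>C[N:4]([C:6](c1ccccn1)=[O:9])[c:8]1ccccc1`? C8-N4 forms and C8-O9 breaks.

The step drawn here, read from left to right, is a Chapman rearrangement.

What is the molecule on the left? It is an imidate. C6 has three partners: N4 through a double bond, O9 through a single bond, and a pyridine ring, joined at the ring carbon next to the ring nitrogen. N4 carries a methyl group as its second partner and has no hydrogen. O9 bridges C6 and C8.

What is C8? It is one carbon of a six-membered phenyl ring, with two ring carbons as neighbours and no hydrogen of its own. The phenyl ring carries no further substituent. On the left the third partner of C8 is O9, and on the right it is N4.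

What is the molecule on the right? It is an amide of a pyridine carboxylic acid. N4 is the amide nitrogen, with three single bonds: to the methyl carbon, to C6 and to C8. O9 is the carbonyl oxygen, and C6 is its only partner.

What becomes of the two bonds at C6 that lead to O9 and N4? O9-C6 rises to a double bond. C6-N4 drops to a single bond.

Do the two sides differ in composition or in charge? The two molecules are isomers, and both are drawn with no formal charge.

The energies are electronic, in the gas phase; by reaction energy is meant the difference between the reactant and the product, each at its lowest located minimum; both levels are run on one set of geometries, from B3LYP-D3(BJ)/def2-SVP.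

From B3LYP/def2-SVP to B3LYP-D3(BJ)/def2-SVP this step's reaction energy goes from -18.4 kcal/mol to -21.3 kcal/mol; that is a shift of -2.9 kcal/mol.

Among the 151 steps counted for this class, the median shift is -2.4 kcal/mol, with eight of ten between -3.4 kcal/mol and -1.7 kcal/mol; this step, one of those counted, lies inside that span.

For a further step of this class, take 2.4 kcal/mol off the value at B3LYP/def2-SVP, and the result estimates its reaction energy at B3LYP-D3(BJ)/def2-SVP, with a margin of 1.0 kcal/mol (how far the span above reaches from its median); the margin is on the shift between the two levels alone, not on how accurate either level is.

On this step: -18.4 kcal/mol less 2.4 kcal/mol gives -20.8 kcal/mol; the calculation at B3LYP-D3(BJ)/def2-SVP has -21.3 kcal/mol; 0.5 kcal/mol apart, inside the margin.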